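`N[CH:4]=[CH2:6].N[C:5]1([OH:9])C[CH2:8]1`

C6-H9, C4-C8, O9-H9 and C8-C5 are the bonds at stake in `N[CH:4]=[CH2:6].N[C:5]1([OH:9])C[CH2:8]1>>N[CH:4]([CH3:6])[CH2:8]C[C:5](N)=[O:9]`: which of them have to be made, and which broken? This step is classed by the bonds that change in it: a carbon-carbon bond forms, a carbon-hydrogen bond forms, a carbon-carbon bond breaks, a hydrogen-oxygen bond breaks, a carbon-oxygen single bond becomes a double bond and a carbon-carbon double bond becomes a single bond; the other members are steps that start from two molecules, taken from a public data set and computed anew, that share this pattern. In the steps of one class the same bonds change and the same ones share an atom; the members have at most 10 non-hydrogen atoms.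

The answer starts from the two molecules. One of them, `N[CH:4]=[CH2:6]`, is aminoethene: C4 carries the amino group and one hydrogen, and C6 is the methylene end of the double bond. The other, `N[C:5]1([OH:9])C[CH2:8]1`, is an aminocyclopropanol, with a ring of three carbons. C5 carries the amino group and the hydroxyl group, made up of O9 and H9. C8 is a ring methylene bonded directly to C5, and the third ring atom is an unlabelled methylene bonded to both of them. Two bonds form, C6-H9 and C4-C8, and two break, O9-H9 and C8-C5. C5-O9 rises to a double bond and C4-C6 drops to a single bond. At the saddle point the reacting atoms C4, C6, H9, O9, C5 and C8 form a ring of six atoms. The product, `[CH3:6][CH:4](N)[CH2:8]C[C:5](N)=[O:9]`, is an open chain. In it C5 is an amide carbon with O9 as its carbonyl oxygen, C6 is a methyl group holding the former H9, and C4 bears that methyl group, the amino group, one hydrogen and C8.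

In this class two molecules meet at the saddle point; level, geometries and harmonic frequencies: B3LYP-D3(BJ)/def2-SVP, gas phase; both barriers count from the separated molecules. Zero-point energy is what a molecule's vibrations keep at absolute zero; a barrier takes in its change from starting point to saddle point. This step's barrier is 24.9 kcal/mol in electronic energy and 23.8 kcal/mol with zero-point energy: a correction of -1.1 kcal/mol. 67 of this class's steps give a median correction of -2.2 kcal/mol; their middle four fifths span -3.3 kcal/mol to -1.3 kcal/mol; the step told here lies over that range. An estimate for a further step of the class: its electronic barrier with 2.2 kcal/mol taken off, give or take 1.1 kcal/mol; at least four counted steps in five bear that out. Tried on this step: 24.9 kcal/mol with 2.2 kcal/mol taken off comes to 22.7 kcal/mol; the calculation gives 23.8 kcal/mol: 1.1 kcal/mol off, inside the margin; the margin is the greater distance from the median to an end of the range, so a step past the end nearer the median may still fall inside it. B3LYP-D3(BJ)/def2-SVP puts this step's electronic barrier too low: on the same geometries ωB97M-V/def2-TZVP gives 34.4 kcal/mol.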